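`C/[N:1]=[N+:3](\C)[N-:7]c1ccc(F)cc1.FC(F)(F)[C:6]#[CH:9]`

The ring of five atoms in which the bonds change at the saddle point is made of N1, N3, N7, C6 and C9, in this reaction: `C/[N:1]=[N+:3](\C)[N-:7]c1ccc(F)cc1.FC(F)(F)[C:6]#[CH:9]>>C[N:1]1[N:3](C)[N:7](c2ccc(F)cc2)[C:6](C(F)(F)F)=[CH:9]1`. As drawn, from left to right, this step is a 1,3-dipolar cycloaddition of an azimine to an alkyne.

The azimine `C/[N:1]=[N+:3](\C)[N-:7]c1ccc(F)cc1` is an open chain of three nitrogen atoms, N1, N3 and N7. N1 stands at one end of the chain. It carries a methyl group and is joined to N3 by a double bond. N3, the middle atom, carries a second methyl group and the formal positive charge. N7, at the other end of the chain, is joined to N3 by a single bond. It carries the formal negative charge and a benzene ring with a fluorine atom para to N7.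

The alkyne `[CH:9]#[C:6]C(F)(F)F` reacts at the two carbons of its triple bond. C6 carries the trifluoromethyl group. C9 is the terminal carbon and carries one hydrogen atom.

Two bonds form, each joining an end of the nitrogen chain to an end of the alkyne: N1-C9 and N7-C6. The methyl-bearing end of the chain is thus joined to the carbon with the hydrogen atom, and the aryl-bearing end to the carbon with the trifluoromethyl group. N1-N3 drops to a single bond. C9-C6 drops to a double bond.

The product `C[N:1]1[CH:9]=[C:6](C(F)(F)F)[N:7](c2ccc(F)cc2)[N:3]1C` has a new ring of three nitrogens and two carbons, and the formal charges of the azimine are gone from N3 and N7. N1 now bears its methyl group and C9, N7 bears its aryl ring and C6, and a carbon-carbon double bond links C6, with its trifluoromethyl group, to C9, with its hydrogen atom.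

Both barriers count from the separated molecules, at B3LYP-D3(BJ)/def2-SVP, with geometries and harmonic frequencies of that level, as ideal gases at 298.15 K and 1 atm each; in this class two molecules meet at the saddle point. From electronic to Gibbs free energy a barrier adds three changes: zero-point energy, thermal enthalpy, and entropy times minus the temperature. 3.3 kcal/mol in electronic energy, 16.2 kcal/mol in free energy: a correction of +12.9 kcal/mol. Two molecules become one unit at the saddle point, so free motion turns into vibration: the entropy term alone comes to +12.3 kcal/mol. In the 338 reactions counted for this class the median correction is +13.7 kcal/mol, four in five from +12.1 kcal/mol to +14.7 kcal/mol; here it lies inside that range. Adding 13.7 kcal/mol to the electronic barrier of each of these reactions gave the one in free energy to within 1.6 kcal/mol in at least four cases in five: the margin to keep. This reaction's own sum, 17.0 kcal/mol, misses the computed 16.2 kcal/mol by 0.8 kcal/mol: inside the margin.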